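The reacting carbons of `CC(=O)N[CH2:9][CH2:3][Se@@:7](C)=[O:4]>>CC(=O)N[CH:9]=[CH2:3].C[Se:7][OH:4]` are two neighbouring methylene groups, and each carries one heteroatom: the amide nitrogen of an acetamide unit stands on C9, and Se7 stands on C3. As drawn, from left to right, this step is a selenoxide syn elimination. The reactant `CC(=O)N[CH2:9][CH2:3][Se@@:7](C)=[O:4]` is a single open-chain molecule: the acetyl group, its nitrogen bearing one hydrogen, then C9, C3 and Se7 in a row. Se7 also bears a methyl group and O4, the oxygen being drawn with a double bond to selenium, and the drawing specifies the configuration at selenium. Every atom is drawn without formal charge. C9 holds H9 and a further hydrogen that stays in place, while C3 holds two hydrogens that both remain. H9 and O4 are joined through C9, C3 and Se7, so the five atoms involved in the change form one chain in the reactant. The acetyl group, the amide nitrogen and the methyl group on selenium appear in none of the bonds that change. One bond forms and two break: H9-O4 forms, H9-C9 breaks and C3-Se7 breaks. C9-C3 rises to a double bond. One molecule thus becomes two. The product `[CH2:3]=[CH:9]NC(C)=O` has the new double bond between C9 and C3, with the amide nitrogen on C9 and a methylene end at C3. The product `C[Se:7][OH:4]` has O4 bearing the former H9 and singly bonded to Se7, which keeps its methyl group. Both barriers are electronic energies in the gas phase, counted from the reactant at its lowest located minimum, on geometries from B3LYP-D3(BJ)/def2-SVP. 22.0 kcal/mol at B3LYP-D3(BJ)/def2-SVP, 30.0 kcal/mol at ωB97M-V/def2-TZVP: this step's barrier moves by +8.0 kcal/mol between the two. Over 57 steps of the class, computed alike, that change has a median of +7.7 kcal/mol; its middle eight tenths run from +6.2 kcal/mol to +8.8 kcal/mol: this step lies inside that span. What to allow for on a next step of this class computed alike: 1.5 kcal/mol around the barrier at B3LYP-D3(BJ)/def2-SVP with the class's median added, as in eight of ten or more of these steps. For this step too the sum came within the allowance: 29.7 kcal/mol, 0.3 kcal/mol from its barrier at ωB97M-V/def2-TZVP; taken as it is, the barrier at B3LYP-D3(BJ)/def2-SVP misses that at ωB97M-V/def2-TZVP by 8.0 kcal/mol; this step is one of the 57 steps counted.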